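Notes to self on what "the barrier" means for this cycloaddition. Start with the drawing: `C[N-:1][N+:5]#[C:8]c1ccc(F)cc1.C1[CH:4]=[CH:9]1>>C[N:1]1[N:5]=[C:8](c2ccc(F)cc2)[C@H:4]2C[C@@H:9]12`. In `C[N-:1][N+:5]#[C:8]c1ccc(F)cc1`, N1 carries a methyl group and the formal negative charge, N5 carries the formal positive charge, and C8 carries the para-fluorophenyl ring. In `[CH:9]1=[CH:4]C1`, C4 and C9 are the two alkene carbons of a three-membered ring, each with one hydrogen, both joined to the same methylene carbon. C8-C4 forms and N1-C9 forms. The product has a new five-membered ring that shares C4-C9 with the three-membered one.

The forecaster reasoned that this kind of dipole should be reactive, because its linear array would have to bend anyway and its charge separation would be relieved on ring closure. It thought that the aryl group would steady the dipole somewhat but would also help the developing carbon-carbon bond, and that the fluorine should matter hardly at all. The forecaster judged the ring alkene to be an exceptionally good partner, with a bent double bond expected to be high in energy. The methyl group was expected to be no obstacle. From this one would expect a climb below that for an ordinary alkene, and an energy release that should exceed the usual one.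

Convention before any energy: barriers are counted from the separated molecules; unless something else is named they are given in electronic energy, in the gas phase, at ωB97M-V/def2-TZVP//B3LYP-D3(BJ)/def2-SVP. For the saddle point I get a barrier in electronic energy above the separated molecules at ωB97M-V/def2-TZVP//B3LYP-D3(BJ)/def2-SVP in the gas phase that comes to 1.9 kcal/mol. On the height, the blind forecast of 5.0 kcal/mol for the barrier in electronic energy above the separated molecules at ωB97M-V/def2-TZVP//B3LYP-D3(BJ)/def2-SVP in the gas phase was 3.1 kcal/mol too high. The blind forecast of -74.0 kcal/mol for the reaction energy in electronic energy between the separate, relaxed molecules of the two sides at ωB97M-V/def2-TZVP//B3LYP-D3(BJ)/def2-SVP in the gas phase was 23.2 kcal/mol too high.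

Now the kinds of energy, one at a time. With zero-point energy, going from electronic energy to electronic energy with zero-point energy at B3LYP-D3(BJ)/def2-SVP in the gas phase moves the barrier, counted from the separated molecules, by 0.9 kcal/mol, which counts as about the same. The enthalpy of activation is the enthalpy of the saddle point minus that of the starting molecules, thermal terms included. Here, going from electronic energy to enthalpy at B3LYP-D3(BJ)/def2-SVP in the gas phase moves the barrier, counted from the separated molecules, by 0.4 kcal/mol, which counts as about the same. The free-energy version is a barrier in free energy (harmonic, 1 atm) above the separated molecules at ωB97M-V/def2-TZVP//B3LYP-D3(BJ)/def2-SVP in the gas phase that comes to 14.1 kcal/mol. Treating the low modes differently leaves a barrier in free energy (low modes after Grimme, 1 atm) above the separated molecules at ωB97M-V/def2-TZVP//B3LYP-D3(BJ)/def2-SVP in the gas phase that comes to 14.7 kcal/mol. Changing the standard state as well leaves a barrier in free energy (low modes after Grimme, 1 M) above the separated molecules at ωB97M-V/def2-TZVP//B3LYP-D3(BJ)/def2-SVP in the gas phase that comes to 12.8 kcal/mol.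

Last, other levels: on the geometries optimised at B3LYP-D3(BJ)/def2-SVP, the saddle point's and those of the minima on both sides, the barrier in electronic energy above the separated molecules in the gas phase comes to -1.2 kcal/mol at B3LYP-D3(BJ)/def2-SVP, 1.8 kcal/mol at M06-2X/6-311+G(d,p), 0.8 kcal/mol at M06-2X/6-31G(d), -1.4 kcal/mol at PBE0-D3(BJ)/def2-SVP and 1.9 kcal/mol at ωB97M-V/def2-TZVP. For the shifts, set against B3LYP-D3(BJ)/def2-SVP, M06-2X/6-311+G(d,p)//B3LYP-D3(BJ)/def2-SVP raises the barrier, counted from the separated molecules, by 3.0 kcal/mol, both in electronic energy in the gas phase. Also, set against B3LYP-D3(BJ)/def2-SVP, PBE0-D3(BJ)/def2-SVP//B3LYP-D3(BJ)/def2-SVP moves the barrier, counted from the separated molecules, by 0.2 kcal/mol, which counts as about the same, both in electronic energy in the gas phase.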